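Exam question: when the propyl group of `CCC[C:7]1([C:5](=O)[N:8]=[N+:3]=[N-:4])CC1` is exchanged for the methoxymethyl group of `COCC1(C(=O)N=[N+]=[N-])CC1`, what happens to the barrier of the step that gives the isocyanate and dinitrogen?

In both molecules C7 is a carbon of a three-membered ring, and outside the ring it carries two groups: the carbonyl carbon C5, which bears the azide chain N8, N3, N4, and the group that varies. As drawn, C7-N8 forms, C7-C5 breaks and N8-N3 breaks, while C5-N8 rises to a double bond and N3-N4 to a triple bond. N3 and N4 leave as dinitrogen. The varied group therefore sits on an atom that gains one bond and loses another. One carbon away from C7, the chain has an oxygen in the methoxymethyl member and a plain methylene in the propyl member.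

From the structures one would expect C7 to carry some positive charge as it moves from C5 to N8. The forecaster reasoned that the oxygen of the methoxymethyl group would pull weakly on C7 by induction and destabilise it. The forecaster judged that a propyl group would be a weak donor instead. Because that influence must pass through one saturated carbon, it should stay small. The forecaster concluded that the two barriers would be about the same, with the propyl member slightly favoured.

Throughout, energies are given in electronic energy at ωB97M-V/def2-TZVP//B3LYP-D3(BJ)/def2-SVP in the gas phase, unless something else is named, and a barrier is counted from the reactant at its lowest located minimum. The blind forecast that the two barriers would come out about the same does not hold: the barrier in electronic energy above the reactant at its lowest located minimum at ωB97M-V/def2-TZVP//B3LYP-D3(BJ)/def2-SVP in the gas phase for the methoxymethyl member, 32.3 kcal/mol, is higher than that for the propyl member, 30.7 kcal/mol. As to the spacing of the two barriers, the blind forecast of 0.5 kcal/mol for the gap between the two barriers in electronic energy above the reactant at its lowest located minimum at ωB97M-V/def2-TZVP//B3LYP-D3(BJ)/def2-SVP in the gas phase came out 1.1 kcal/mol too small. In the calculation, the barrier in electronic energy above the reactant at its lowest located minimum at ωB97M-V/def2-TZVP//B3LYP-D3(BJ)/def2-SVP in the gas phase of the propyl member lies 1.6 kcal/mol below that of the methoxymethyl member.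

Next come the transition states, where by bond order is meant the Wiberg bond order in the IAO basis, by charge the IAO charge, at B3LYP-D3(BJ)/def2-SVP. The varied group stands on C7. The bonds to ask about are then C7-N8 and C7-C5, with N8-N3 beside them. At the transition state of the methoxymethyl member, N8-N3 is further along than C7-N8, and at the transition state of the methoxymethyl member, N8-N3 is further along than C7-C5. N8-N3 is further along than C7-N8 at the transition state of the propyl member, and at the transition state of the propyl member, N8-N3 is further along than C7-C5. Set side by side, the two members are about the same in the share of its change in bond order that C7-N8 has made, the share of its change in bond order that C7-C5 has made, the share of its change in bond order that N8-N3 has made, the charge on C5, the charge on N8 and the charge on N3, all at the transition state. The transition state is early in both members. On the carbon that carries the varied group, the charge on C7 at the transition state of the methoxymethyl member, -0.01 e, is more negative than that at the transition state of the propyl member, 0.02 e.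

As for where the step ends, the reaction energy in electronic energy between the separate, relaxed molecules of the two sides at ωB97M-V/def2-TZVP//B3LYP-D3(BJ)/def2-SVP in the gas phase for the methoxymethyl member, -51.2 kcal/mol, and that for the propyl member, -50.4 kcal/mol, are about the same. For the method that supplied the geometries, the barrier in electronic energy above the reactant at its lowest located minimum at B3LYP-D3(BJ)/def2-SVP in the gas phase for the methoxymethyl member, 41.2 kcal/mol, is higher than that for the propyl member, 39.2 kcal/mol.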